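The bonds to make in `CC(=O)/[CH:5]=[N+:3](/C)[O-:1].C[C:8](C)=[CH:2]C(F)F>>CC(=O)[C@@H:5]1[N:3](C)[O:1][C@@H:2](C(F)F)[C:8]1(C)C` are C5-C8 and O1-C2. C5-N3 drops to a single bond, C8-C2 drops to a single bond, and the drawing has no bond that breaks outright. The step drawn here, read from left to right, is a 1,3-dipolar cycloaddition of a nitrone to an alkene.

Reading the left side: C5 carries the acetyl group and one hydrogen, and N3 carries a methyl group and O1, with the positive charge on N3 and the negative one on O1. On the alkene, C8 carries two methyl groups and C2 carries the difluoromethyl group. In the product, C5, N3, O1, C2 and C8 make up a five-membered ring.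

The saddle point in hand is endo, with the acetyl carbonyl group s-trans to the reacting C5-N3 double bond, and its reacting atoms form a ring of five atoms. It and the minima on both sides were optimised at B3LYP-D3(BJ)/def2-SVP, and every other level is a single point on those geometries. What I want from these notes: how far does the barrier differ from level to level, and how high is it at each one? The level is B3LYP-D3(BJ)/def2-SVP in the gas phase, the energies are given in electronic energy and a barrier is counted from the separated molecules, unless something else is named.

Shifts come before barriers. Two of the other levels carry the functional name of the geometry's own level, and those two go up front. With B3LYP-D3(BJ)/def2-SVP as the reference, B3LYP/def2-SVP//B3LYP-D3(BJ)/def2-SVP gives a barrier, counted from the separated molecules, that is 11.9 kcal/mol higher, in electronic energy in the gas phase. Next, with a change of basis set, with B3LYP-D3(BJ)/def2-SVP as the reference, B3LYP-D3(BJ)/def2-TZVP//B3LYP-D3(BJ)/def2-SVP gives a barrier, counted from the separated molecules, that is 7.5 kcal/mol higher, in electronic energy in the gas phase. Three levels with other functionals remain. With B3LYP-D3(BJ)/def2-SVP as the reference, ωB97M-V/def2-TZVP//B3LYP-D3(BJ)/def2-SVP gives a barrier, counted from the separated molecules, that is 6.3 kcal/mol higher, in electronic energy in the gas phase. For the next one, with B3LYP-D3(BJ)/def2-SVP as the reference, ωB97X-D/6-311+G(d,p)//B3LYP-D3(BJ)/def2-SVP gives a barrier, counted from the separated molecules, that is 6.2 kcal/mol higher, in electronic energy in the gas phase. The last of the three: with B3LYP-D3(BJ)/def2-SVP as the reference, ωB97X-D/def2-SVP//B3LYP-D3(BJ)/def2-SVP gives a barrier, counted from the separated molecules, that is 2.2 kcal/mol higher, in electronic energy in the gas phase.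

Now the barriers themselves, in the same order, with the reference at the head. The barrier in electronic energy above the separated molecules in the gas phase, always with the saddle point and the minima on both sides as optimised at B3LYP-D3(BJ)/def2-SVP, comes to 10.2 kcal/mol at B3LYP-D3(BJ)/def2-SVP, 22.1 kcal/mol at B3LYP/def2-SVP, 17.7 kcal/mol at B3LYP-D3(BJ)/def2-TZVP, 16.5 kcal/mol at ωB97M-V/def2-TZVP, 16.4 kcal/mol at ωB97X-D/6-311+G(d,p) and 12.4 kcal/mol at ωB97X-D/def2-SVP.

What about the other end of the path, the energy between the two reactants and the ring product `CC(=O)[C@@H]1N(C)O[C@@H](C(F)F)C1(C)C`? The geometry's own level gives a reaction energy that comes to -27.3 kcal/mol between the separate, relaxed molecules of the two sides, in electronic energy at B3LYP-D3(BJ)/def2-SVP in the gas phase. Next stands a reaction energy that comes to -16.4 kcal/mol between the separate, relaxed molecules of the two sides, in electronic energy at B3LYP/def2-SVP//B3LYP-D3(BJ)/def2-SVP in the gas phase. After that comes a reaction energy that comes to -17.7 kcal/mol between the separate, relaxed molecules of the two sides, in electronic energy at B3LYP-D3(BJ)/def2-TZVP//B3LYP-D3(BJ)/def2-SVP in the gas phase. The series goes on with a reaction energy that comes to -31.9 kcal/mol between the separate, relaxed molecules of the two sides, in electronic energy at ωB97M-V/def2-TZVP//B3LYP-D3(BJ)/def2-SVP in the gas phase. Then there is a reaction energy that comes to -29.2 kcal/mol between the separate, relaxed molecules of the two sides, in electronic energy at ωB97X-D/6-311+G(d,p)//B3LYP-D3(BJ)/def2-SVP in the gas phase. Closing the series is a reaction energy that comes to -35.3 kcal/mol between the separate, relaxed molecules of the two sides, in electronic energy at ωB97X-D/def2-SVP//B3LYP-D3(BJ)/def2-SVP in the gas phase.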